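`Cl[C:4]([CH:6]=[CH2:9])=[CH2:2].CN(C)C(=O)C[CH:5]=[O:8]`

Start with what sits where. Chlorine is on C4, an inner carbon of the diene, and C4 is bonded to the methylene end C2 and to C6, which carries one hydrogen and leads to the methylene end C9. On the other molecule, C5 is an aldehyde carbon with its oxygen O8, and a methylene group links C5 to the dimethylamide group. The reaction as drawn: `Cl[C:4]([CH:6]=[CH2:9])=[CH2:2].CN(C)C(=O)C[CH:5]=[O:8]>>CN(C)C(=O)C[C@@H:5]1[CH2:9][CH:6]=[C:4](Cl)[CH2:2][O:8]1`. The step drawn here, read from left to right, is a hetero-Diels-Alder reaction of a diene with a heterodienophile. C9-C5 and C2-O8 are the new bonds. C6-C4 rises to a double bond, while C9-C6, C4-C2 and C5-O8 each drop to a single bond. The product has a six-membered ring that holds O8 and carries the chlorine on C4. The step runs through the exo transition state, with a ring of six reacting atoms.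

How high should this be from the structures alone? The forecaster thought the chlorine on C4 would neither strongly activate nor deactivate the diene. The forecaster judged the aldehyde only mildly activated with no Lewis acid to help. It reasoned that the saturated side chain on C5 would give no electronic help. The forecaster inferred its barrier from these points. For the energy of the whole step the forecaster expected a release since two pi bonds would be traded for two sigma bonds. It reasoned that giving up the strong carbonyl pi bond and the conjugation of the diene would temper that gain.

One convention before any energy: what follows is electronic energy at ωB97M-V/def2-TZVP on geometries from B3LYP-D3(BJ)/def2-SVP in the gas phase, with each barrier counted from the separated molecules, wherever nothing else is named. For the bare climb the calculation finds a barrier that comes to 28.2 kcal/mol above the separated molecules, in electronic energy at ωB97M-V/def2-TZVP//B3LYP-D3(BJ)/def2-SVP in the gas phase. The blind forecast of 26.0 kcal/mol for the barrier in electronic energy above the separated molecules at ωB97M-V/def2-TZVP//B3LYP-D3(BJ)/def2-SVP in the gas phase lies 2.2 kcal/mol under the calculated value.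

The saddle point stays the same from here on; what changes is the kind of energy. Next on the ladder stands a barrier that comes to 30.1 kcal/mol above the separated molecules, in electronic energy with zero-point energy at ωB97M-V/def2-TZVP//B3LYP-D3(BJ)/def2-SVP in the gas phase. Then comes a barrier that comes to 29.2 kcal/mol above the separated molecules, in enthalpy at ωB97M-V/def2-TZVP//B3LYP-D3(BJ)/def2-SVP in the gas phase. The step to free energy brings a barrier that comes to 43.2 kcal/mol above the separated molecules, in free energy (harmonic, 1 atm) at ωB97M-V/def2-TZVP//B3LYP-D3(BJ)/def2-SVP in the gas phase. Treating the low modes differently gives a barrier that comes to 44.2 kcal/mol above the separated molecules, in free energy (low modes after Grimme, 1 atm) at ωB97M-V/def2-TZVP//B3LYP-D3(BJ)/def2-SVP in the gas phase. The standard state of a free energy for dissolved species is the fixed reference concentration at which every species is counted, stated in moles per litre. On that footing the calculation has a barrier that comes to 41.3 kcal/mol above the separated molecules, in free energy (harmonic, 1 M) at ωB97M-V/def2-TZVP//B3LYP-D3(BJ)/def2-SVP in the gas phase. With the low-mode treatment as well, the entry is a barrier that comes to 42.3 kcal/mol above the separated molecules, in free energy (low modes after Grimme, 1 M) at ωB97M-V/def2-TZVP//B3LYP-D3(BJ)/def2-SVP in the gas phase.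

The count can also start somewhere else: at the complex that the two partners form. From there the calculation has a barrier that comes to 29.6 kcal/mol above the complex of the two partners, in electronic energy at ωB97M-V/def2-TZVP//B3LYP-D3(BJ)/def2-SVP in the gas phase. The same zero also carries a barrier that comes to 34.9 kcal/mol above the complex of the two partners, in free energy (harmonic, 1 M) at ωB97M-V/def2-TZVP//B3LYP-D3(BJ)/def2-SVP in the gas phase.

Now to where the step leads. On the energy of the whole step, the blind forecast of -19.0 kcal/mol for the reaction energy in electronic energy between the separate, relaxed molecules of the two sides at ωB97M-V/def2-TZVP//B3LYP-D3(BJ)/def2-SVP in the gas phase lies 10.1 kcal/mol over the calculated value. The separated sides show a -29.1 kcal/mol reaction energy between the separate, relaxed molecules of the two sides, in electronic energy at ωB97M-V/def2-TZVP//B3LYP-D3(BJ)/def2-SVP in the gas phase. The path has a -28.0 kcal/mol reaction energy between the minima at the two ends of the path, in electronic energy at ωB97M-V/def2-TZVP//B3LYP-D3(BJ)/def2-SVP in the gas phase. The same two minima give a -26.4 kcal/mol reaction energy between the minima at the two ends of the path, in electronic energy at B3LYP-D3(BJ)/def2-SVP in the gas phase.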